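`c1ccc([NH2+:1][BH3-:5])cc1.C[C:4](C(F)(F)F)=[O:2]`

In the amine borane, N1 carries a phenyl ring, the hydrogen H1, a second hydrogen and the boron atom B5, and B5 carries H5 and two other hydrogens. As drawn, N1 bears a formal positive charge and B5 a formal negative charge, so H1 and H5 stand on neighbouring atoms of opposite formal charge. In the carbonyl partner, C4 carries a methyl group and a trifluoromethyl group and is double bonded to O2, which has no hydrogen. The reaction as drawn is `c1ccc([NH2+:1][BH3-:5])cc1.C[C:4](C(F)(F)F)=[O:2]>>c1ccc([NH:1][BH2:5])cc1.C[C@H:4](C(F)(F)F)[OH:2]`. The step drawn here, read from left to right, is a transfer of two hydrogens from an amine borane to a carbonyl group. On the right of the arrow both molecules are neutral: N1 keeps its phenyl ring and stays bonded to B5, O2 bears the former H1, and C4 bears the former H5 beside its methyl and trifluoromethyl groups. Two bonds form, H1-O2 and H5-C4, and two bonds break, H1-N1 and B5-H5. C4-O2 drops to a single bond. H1 thus passes from N1 to O2, and H5 from B5 to C4, so each hydrogen changes partner between the two molecules.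

Throughout, the level is B3LYP-D3(BJ)/def2-SVP in the gas phase and the energies are given in electronic energy, unless something else is named; a barrier is counted from the complex of the two partners. Bond orders are Wiberg bond orders in the IAO basis. Along the path, H1 and H5 are the atoms to follow, each with the bond it leaves and the bond it enters: 25% into the stretch of the path in which the bonds change, the electronic energy at B3LYP-D3(BJ)/def2-SVP in the gas phase stands at 5.8 kcal/mol above the complex of the two partners; H1-O2 is 1.60 Å long (bond order 0.14), H5-C4 is 1.65 Å long (0.20), H1-N1 is 1.06 Å long (0.75), B5-H5 is 1.27 Å long (0.72). Where on the path does the transition state lie? The transition state lies at 35% of the stretch of the path in which the bonds change. Judged by how far the bond changes have come, the transition state is early. For the climb to this transition state, the calculation finds a 6.4 kcal/mol barrier in electronic energy above the complex of the two partners at B3LYP-D3(BJ)/def2-SVP in the gas phase. Beside it stands a 10.7 kcal/mol barrier in electronic energy above the complex of the two partners at ωB97M-V/def2-TZVP//B3LYP-D3(BJ)/def2-SVP in the gas phase. Which of the bonds at H5 and H1 has come further at the transition state? At the transition state, B5-H5 is further along than H1-N1, and H5-C4 is further along than H1-N1 at the transition state. At the transition state, B5-H5 is further along than H1-O2. And the two bonds at H1: do H1-O2 and H1-N1 change one after the other, or as a pair? Along the path H1-O2 and H1-N1 change together. At which points do the bonds at H1 and H5 reach their midpoints? H1-O2 is half changed at 42% of the stretch of the path in which the bonds change, and H1-N1 is half changed at 43% of that stretch. H5-C4 is half changed at 37% of that stretch, and B5-H5 is half changed at 37% of that stretch. The path has a single stage. H1-O2 and H5-C4 are the bonds to read at the next point: 76% into the stretch of the path in which the bonds change, the electronic energy at B3LYP-D3(BJ)/def2-SVP in the gas phase stands at 13.7 kcal/mol below the complex of the two partners; H1-O2 is 0.98 Å long (bond order 0.78), H5-C4 is 1.11 Å long (0.84), H1-N1 is 1.86 Å long (0.09), B5-H5 is 1.80 Å long (0.09). The point at 76% of that stretch is not the path's end: its energy stands 11.9 kcal/mol above the minimum at the product end of the path. The step has a reaction energy in electronic energy between the minima at the two ends of the path at B3LYP-D3(BJ)/def2-SVP in the gas phase that comes to -25.6 kcal/mol.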